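The rings of molecule A, `[c:7]1([c:10](-[c:2]2[c:6]([CH3:5])[nH]c3c(cc(Cl)c(c3)OC)[c:8]2=[O:3])[c:9]([F:1])ccc1)[F:4]`, are a fused pair of six-membered rings, one all carbon and one holding nitrogen and a carbonyl group, and C2 of the nitrogen ring is joined by a single bond to C10 of a separate benzene ring. Molecule B, `[F:20][c:12]1[c:19](-[c:11]2[c:17]([F:13])cc3c(n(c(=O)cc3CN)C3CC3)[c:14]2[CH3:16])[cH:15]c(F)c(N)c1`, also has a fused pair of six-membered rings and a separate benzene ring, but its link C11-C19 leaves the all-carbon ring of the pair, and the ring nitrogen carries a cyclopropyl group. The source of both geometries and energies is the neural network potential OrbMol v2. Each drawing places the motion at that single link between ring systems. The step, each time, is a biaryl-type turn through the plane. Alike in both drawings is the layout at the link: each end is a ring atom with a ring neighbour on either side. What differs is what those neighbours carry. Next to the axis of molecule A, C8 bears a carbonyl oxygen, C6 bears a methyl group, C7 bears a fluorine and C9 bears a fluorine. Of the four atoms beside the axis of molecule B, C17 bears a fluorine, C14 bears a methyl group, C15 bears a hydrogen and C12 bears a fluorine. The turn brings these neighbours past one another in pairs. In the flat form of molecule A C6 lines up with C7, and C8 with C9. At the saddle point C14 of molecule B faces C15 and C17 faces C12. Molecule A can now be followed through its turn. The twist of one ring against the other of molecule A goes from about 65° in the first minimum to 5° at the transition state and to about 65° in the second minimum. The scale is gas-phase electronic energy, from the starting minimum. The turn of molecule A requires a climb of 27.6 kcal/mol to the saddle point for molecule A. One starting conformer of each molecule was followed. The end minus the start of molecule A comes to 0.1 kcal/mol, and the two count as level. At the top, attention goes to the pairs of flanking groups. At the saddle point, where C6 of molecule A meets C7, H5···F4 is down to 2.24 Å. Where C8 of molecule A passes C9, the nearest approach is O3···F1 at 2.43 Å. C2-C10 of molecule A goes from 1.48 Å in the first minimum to 1.49 Å in the transition state and to 1.48 Å in the second minimum. The potential imitates ωB97M-V/def2-TZVPD. Molecule B goes through the same kind of passage. The twist about C11-C19 of molecule B moves from about 60° through 4° at the transition state to about 60°. Where C14 of molecule B passes C15, H16···H15 closes to 1.88 Å in the transition state. At the transition state, where C17 of molecule B meets C12, F13···F20 is down to 2.30 Å. At the saddle point the angle C11-C19-C12 of molecule B comes to 128°; it is 122° in the first minimum and 122° in the second minimum. The turn of molecule B requires a barrier of 22.1 kcal/mol for molecule B. The end minus the start of molecule B is 0.5 kcal/mol, too little to call one the lower. A single way over the top was located per molecule, and others may exist. Set side by side, the energies give the final comparison. The barrier of molecule A is 5.5 kcal/mol higher than that of molecule B. The methoxy group and chlorine of molecule A, and the aminomethyl and amino groups of molecule B, sit away from the link. These are different molecules, so a gap in barrier need not come from the axis alone.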